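I begin where the forecaster began, with this drawing: `c1(c(/[CH:3]=[CH:1]/C(NCc2cnccc2)=O)cn(-c2ccccc2)n1)-c1cccnc1.C1[CH:7]=[CH:6][CH:5]=[CH:4]1>>c1c(-c2nn(cc2[C@H:3]2[C@@H:1]([C@@H:4]3C[C@H:7]2[CH:6]=[CH:5]3)C(=O)NCc2cccnc2)-c2ccccc2)cccn1`.

The forecaster thought both new bonds would form in one step through a single transition state. The forecaster had the drawings, the changing bonds, the method and the questions, but no number.

Now the barrier. The forecaster thought cyclopentadiene very reactive because its ends were locked close together. It reasoned that the locked ends would save reorganisation. The forecaster judged the alkene partner to be the weak side. It expected nitrogen donation to weaken the pull of the carbonyl. It expected the electron-rich pyrazole ring on C3 to reduce the electrophilicity of the alkene further. The forecaster reasoned that reaction would sacrifice the conjugation between that ring and the alkene. It expected substitution at both reacting carbons of the alkene to add to the cost. All of this should put the barrier above that of a simple acrylate. The forecaster thought contact between the large substrate and the diene in the gas phase would offset part of that cost. The forecaster concluded with a figure for the barrier.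

Next, the geometry. The forecaster reasoned that the carbonyl group made C3 the electrophilic end. It expected that bias to favour earlier formation of C3-C7. The forecaster argued that the heteroaryl group would counteract this in two ways. The group should stabilise charge or radical character at C3 if C1-C4 formed first. The group should also hinder approach at C3. The forecaster expected a smaller imbalance than in an unsubstituted acrylamide. It expected the bias of the carbonyl to prevail slightly. The forecaster concluded that C3-C7 would be the shorter of the two, and it guessed a length for each.

Now I read the drawing myself. In the product, C3-C7 and C1-C4 are new bonds. C1-C3, C7-C6 and C5-C4 each drop to a single bond there. C6-C5 turns into a double bond.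

In kind, the step is a Diels-Alder reaction.

I need numbers now.

Energies and geometries stem from OrbMol v2, which is a neural network potential. The potential was built to copy ωB97M-V/def2-TZVPD. A small network trained on like steps at the potential's target DFT level corrected geometries and energies alike.

Gas-phase electronic energy is meant, counted from the separated molecules.

How high is the climb? The calculation finds a barrier that comes to 13.0 kcal/mol. The blind forecast of 16.0 kcal/mol for the barrier ended up 3.0 kcal/mol too high. One initial conformer stands behind the barrier.

And the whole step? I write down a -27.7 kcal/mol reaction energy between the separate, relaxed molecules of both sides.

On to the bonds. Wiberg bond orders and charges were computed with GFN2-xTB.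

For the forming bonds I read a bond order of 0.34 for C3-C7 in the transition state and a bond order of 0.30 for C1-C4. The alkene bond stands at a bond order of 1.43 for C1-C3. In the diene ring I find a bond order of 1.44 for C7-C6, a bond order of 1.41 for C6-C5 and a bond order of 1.46 for C5-C4.

Now the distances. In the product I note C3-C7 measuring 1.57 Å in the path's last minimum and C1-C4 at 1.57 Å in the path's last minimum.

I turn to the transition state. I take C3-C7 at 2.15 Å in the transition structure. The forecast of 2.19 Å for C3-C7 turned out 0.04 Å too long.

The other forming bond gives C1-C4 of length 2.24 Å at the saddle point. The guess of 2.30 Å for C1-C4 ended up 0.06 Å too long. The carbonyl group on the alkene lies away from the diene (exo), and the other approach is not told here.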